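The alkyne `C[C:8]#[CH:7]` carries a methyl group on C8 and a hydrogen on its terminal carbon, C7. The sulfenic acid `N#CC[S:6][OH:9]` carries a cyanomethyl group on S6, and S6 is joined to O9, which bears H9. The step drawn here, read from left to right, is a syn addition of a sulfenic acid to an alkyne over five centres, giving the vinyl sulfoxide. H9 passes from O9 to C8: O9-H9 breaks and C8-H9 forms. In the same step, C7-S6 forms at the terminal carbon, the triple bond C8-C7 becomes a double bond, and the single bond S6-O9 becomes a double bond. In the product `C/[CH:8]=[CH:7]/[S@@:6](CC#N)=[O:9]`, C8 bears the methyl group and the former H9, C7 bears S6 and a hydrogen, and S6 is the sulfur of the sulfoxide, with O9 and the cyanomethyl group. H9 and S6 stand on the same side of the double bond as drawn. On geometries from B3LYP-D3(BJ)/def2-SVP throughout: electronic energies in the gas phase, with barriers from the separated molecules. 13.1 kcal/mol at B3LYP-D3(BJ)/def2-SVP, 19.3 kcal/mol at ωB97M-V/def2-TZVP: this step's barrier moves by +6.2 kcal/mol between the two. Its class, 338 steps computed alike, has a median of +6.1 kcal/mol for that change, with eight of ten from +5.4 kcal/mol to +6.8 kcal/mol: this step lies inside that span. An estimate for a next step of the class computed alike: its barrier at B3LYP-D3(BJ)/def2-SVP and the class's median on top, 0.7 kcal/mol either way, for the barrier at ωB97M-V/def2-TZVP; eight of ten or more of the counted steps bear that out. By themselves this step's two barriers differ by 6.2 kcal/mol; the median puts the sum at 19.2 kcal/mol, a distance of 0.1 kcal/mol: within the allowance. The 338 steps counted include this step.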